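You start with the bonds that form and break, and you read them off this step. `[Au+:1]<-1(<-[C:3]2N(C(C)C)C=CN2C(C)C)<-[C:4](C)#[C:5]1c1c(O)c(ccc1[NH:2]C(=O)Nc1ccc(cc1)Br)C(O)=O>>[Au:1]([C:5]1c2c(ccc(C(O)=O)c2O)[N@H+:2](C(Nc2ccc(cc2)Br)=O)[C:4]=1C)<-[C:3]1N(C=CN1C(C)C)C(C)C`. As the drawing has it, C4-N2 forms, and Au1-C4 breaks. What happens here is the closure of a five-membered ring by a neighbouring heteroatom on a gold-bound alkyne. Keep your eye on those labels as we walk. The neural network potential OrbMol v2 supplied coordinates and energies.

What sits on the metal? At the start Au1 holds a diisopropyl imidazolylidene carbene. Au1 also holds the alkyne side-on, through C4 and C5. C4 carries a methyl group. C5 is bonded to a benzene ring, and that ring also carries a hydroxyl group, a carboxylic acid and N2, which bears one hydrogen and a urea chain ending in a bromophenyl group. After the step, C4, C5 and N2 belong to a new ring fused to the benzene ring, Au1 stays on C5, and the carbene stays on Au1. At the start the formal charge sits on Au1; after the step it sits on N2, which keeps its hydrogen. The whole holds a single positive charge, with no counterion.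

What the drawing leaves open is the shape along the way. How far along is the new bond at the saddle point? C4-N2 passes from 2.13 Å at the transition state to 1.53 Å after the step. Has the metal let go of C4 by then? Au1-C4 reads 2.78 Å at the saddle, against 2.23 Å before the step and 3.02 Å after the step. Where does its hold go? Au1-C5 comes to 2.09 Å at the saddle, against 2.26 Å before the step and 2.05 Å after the step. What happens to the alkyne? C5-C4 is 1.22 Å before the step, 1.27 Å in the transition structure and 1.33 Å after the step. And the angles around the metal? The angle Au1-C5-C4 moves from 73° before the step to 109° in the transition state and to 125° after the step. The angle C3-Au1-C5 is 178° both at the saddle point and after the step.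

Now the energies: how high is the climb, and where does it end? OrbMol v2 aims to copy ωB97M-V/def2-TZVPD; a small network trained at that level on like steps corrected the electronic energies. Zero-point energy is left out of the electronic energies. The scale is gas-phase electronic energy, from the first minimum. The path reaches a saddle point 19.1 kcal/mol above the start. The path started from one initial conformer. The step ends 7.3 kcal/mol above its start. The end point then faces a barrier of 11.8 kcal/mol for the way back.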